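Which bonds have to be made and broken between the labelled atoms in `CCC(=O)[N-:3][N+:5](C)=[CH2:2].Br[C:8]#[CH:1]>>CCC(=O)[N:3]1[N:5](C)[CH2:2][CH:1]=[C:8]1Br`? As drawn, from left to right, this step is a 1,3-dipolar cycloaddition of an azomethine imine to an alkyne. Two bonds have to be made, C2-C1 and N3-C8. No bond is drawn as breaking outright: C2-N5 drops to a single bond, and C1-C8, a triple bond in the alkyne, drops to a double bond. The azomethine imine is a chain of three atoms, C2, N5 and N3. C2 is a methylene end, double-bonded to N5. N5 bears the formal positive charge and a methyl group. N3 bears the formal negative charge and the propanoyl group, attached through its carbonyl carbon. The alkyne is bromoacetylene: C8 bears the bromine and C1 the hydrogen. The new bond C2-C1 joins the methylene end to the hydrogen-bearing alkyne carbon, and the new bond N3-C8 joins the negatively charged nitrogen to the bromine-bearing carbon. The product holds a new five-membered ring of N3, N5, C2, C1 and C8, carries no formal charge, and has its bromine on C8, which is now bonded to N3. Gas phase, electronic energies, barriers from the separated molecules; the geometries come from B3LYP-D3(BJ)/def2-SVP. Between M06-2X/def2-TZVP and ωB97M-V/def2-TZVP this step's barrier moves by -1.0 kcal/mol: from 11.9 kcal/mol to 10.9 kcal/mol. Of its class 54 steps are computed alike: for them that move has a median of -0.8 kcal/mol, and eight of ten lie between -1.3 kcal/mol and -0.4 kcal/mol: this step lies inside that span. The barrier at ωB97M-V/def2-TZVP of a next step computed alike is estimated by its barrier at M06-2X/def2-TZVP with the class's median added, give or take 0.5 kcal/mol: the sum lay that near in eight of ten or more of the steps counted. Left as it stands, this step's 11.9 kcal/mol at M06-2X/def2-TZVP lies 1.0 kcal/mol from its barrier at ωB97M-V/def2-TZVP; with the median added the sum reads 11.1 kcal/mol and misses by 0.2 kcal/mol: within the allowance. This step is one of the 54 steps counted.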